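`CC[C@@H:8]1[O:3][CH2:4][CH2:5][CH2:1]1>>CC[CH2:8][CH:1]=[CH2:5].[O:3]=[CH2:4]`

Of the bonds that form or break here, which has come furthest at the transition state: the bond between the ring oxygen and the ring carbon that bears the ethyl group, or another?

As drawn, `CC[C@@H:8]1[O:3][CH2:4][CH2:5][CH2:1]1` is a saturated ring of five atoms, four carbons and one oxygen, with an ethyl group next to the oxygen. It falls apart into the alkene `CC[CH2:8][CH:1]=[CH2:5]` and the carbonyl compound `[O:3]=[CH2:4]`. C8-H1 forms; C1-H1, C5-C4 and C8-O3 break.

For the two fragments, at the product end of the path the product molecules lie side by side in one complex.

The Wiberg bond orders (IAO basis, at B3LYP-D3(BJ)/def2-SVP) of the bonds that change, each at the reactant end of the path, at the transition state and at the product end: C8-H1 0.00, 0.46, 0.93; C1-H1 0.95, 0.43, 0.00; C5-C4 1.00, 0.61, 0.01; C8-O3 0.94, 0.21, 0.00; C1-C5 1.01, 1.25, 1.96; C4-O3 0.96, 1.41, 1.98.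

C8-O3 joins the ring oxygen to the carbon with the ethyl group, and C5-C4 joins two ring methylene groups; of the bonds that form or break, C8-O3, which breaks, has come furthest at the transition state, 78% of its change in bond order, and C5-C4, which breaks, least, 39%.

The IAO charges on the named atoms, at B3LYP-D3(BJ)/def2-SVP, in e, again at the reactant end of the path, the transition state and the product end: H1 0.13, 0.21, 0.13; C1 -0.25, -0.08, -0.11; C5 -0.25, -0.31, -0.31; C4 -0.03, 0.05, 0.15; O3 -0.42, -0.59, -0.35; C8 0.11, -0.08, -0.24.

O3 is the ring oxygen, bonded in the drawing to C8 and to the methylene carbon C4, and at the transition state O3 is more negative than at the reactant end of the path, by 0.17 e, and than at the product end, by 0.24 e.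

C8 is the ring carbon that takes up the hydrogen H1, and among the named atoms C8 and O3 have become more negative on the way to the transition state, by 0.19 e and 0.17 e, more than any other.

C1 is the ring carbon next to C8 from which H1 departs, and among the named atoms C1 has become more positive by 0.17 e on the way to the transition state, more than any other.

The Wiberg orders of an atom's own changing bonds, summed at the reactant end of the path, then at the transition state, then at the product end: O3 (C8-O3 and C4-O3): 1.90, 1.62, 1.98, with its lowest value at the transition state; C8 (C8-H1 and C8-O3): 0.94, 0.67, 0.93, with its lowest value at the transition state; C1 (C1-H1 and C1-C5): 1.96, 1.68, 1.96, with its lowest value at the transition state.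

Where a labelled atom with two or more changing bonds is more negative at the transition state than at either end of the path, the sum of these bonds' orders is lowest at the transition state, by 0.10 or more against both ends, in 95 of every 100 such atoms in the steps computed for this set as this one was, neither lowest nor highest by that much in 5, and highest in 0; O3 belongs to the 95 with the lowest sum at the transition state.

For the opening of the ring through its six reacting atoms the calculation gives a 92.5 kcal/mol barrier in electronic energy above the minimum at the reactant end of the path at ωB97M-V/def2-TZVP//B3LYP-D3(BJ)/def2-SVP in the gas phase.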